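The forecaster could see the structures, the bonds that change, the level and the medium, and it could see no number of the calculation. The reaction as drawn is `C[C:8](C)=[S+:2][O-:6].C[C:3]#[C:4]c1ccccn1>>C[C:8]1(C)[S:2][O:6][C:3](C)=[C:4]1c1ccccn1`.

As drawn, from left to right, this step is a 1,3-dipolar cycloaddition of a sulfine (a thiocarbonyl oxide) to an alkyne.

Partner A is `C[C:8](C)=[S+:2][O-:6]`, which bears S2, O6 and C8, and partner B is `C[C:3]#[C:4]c1ccccn1`, which bears C3 and C4. In partner A, S2 carries a formal positive charge and O6 a formal negative charge, and C8 bears two methyl groups. In partner B a triple bond joins C3 and C4; C3 bears a methyl group and C4 a pyridyl ring. C8-C4 and O6-C3 are the two bonds that form, and a ring of five atoms closes through C8, S2, O6, C3 and C4.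

Which contact should be the shorter one? The forecaster reasoned that O6 would be the nucleophilic end of partner A and C8 the electrophilic end. It reasoned that the pyridyl ring would pull electron density toward C4 and leave C3 the more electrophilic carbon. The forecaster expected the oxygen to reach C3 at the shorter distance. It expected C8-C4 to stay longer, since that bond would have to bring a doubly methylated carbon against a carbon carrying a ring.

How high should the barrier be? The forecaster reasoned that an alkyne would be a poorer partner than an alkene, since the linear triple bond would have to bend. It expected the two methyl groups on C8 to add further cost. It also expected the loss of entropy to put the free energy barrier above the electronic one.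

Where on the path should the transition state stand? The forecaster judged that bond formation would be further along at oxygen than at carbon, with the alkyne partly bent. The forecaster concluded that the transition state should sit around the middle of the path.

The carbon-carbon contact is the first thing to settle. The path ends with C8-C4 at 1.54 Å at the product end of the path, and it passes through C8-C4 at 2.36 Å at the transition state. The forecast of 2.40 Å for C8-C4 came out 0.04 Å too long, which counts as a hit.

The oxygen side of the ring is the next question. The optimised structures have O6-C3 at 1.36 Å at the product end of the path and O6-C3 at 1.99 Å at the transition state. The forecast of 2.02 Å for O6-C3 came out 0.03 Å too long, which counts as a hit.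

How far have the bonds come at that point? By bond order is meant the Wiberg bond order in the IAO basis, by charge the IAO charge, at B3LYP-D3(BJ)/def2-SVP. The new contacts show a bond order of 0.27 for C8-C4 at the transition state and a bond order of 0.37 for O6-C3. The bonds already present show a bond order of 1.32 for C8-S2, a bond order of 2.33 for C4-C3 and a bond order of 1.10 for S2-O6. C8-C4 stands at 28% of its change in bond order, and O6-C3 stands at 34% of its change in bond order. The two forming bonds have made 31% of their change in bond order on average, with a synchronicity of 0.91 at the transition state. Along the path the bonds change in one stage. The blind forecast that the transition state would be central does not hold: this is an early transition state.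

What does it take to bring the two partners to that geometry? Energies are given in free energy (harmonic, 1 atm) at ωB97M-V/def2-TZVP//B3LYP-D3(BJ)/def2-SVP in the gas phase, unless something else is named, and a barrier is counted from the complex of the two partners. The electronic distortion energy of partner B at B3LYP-D3(BJ)/def2-SVP in the gas phase, 13.0 kcal/mol, is smaller than that of partner A, 14.5 kcal/mol. The 14.5 kcal/mol of electronic energy to distort partner A, the 13.0 kcal/mol of electronic energy to distort partner B and the electronic interaction energy of -17.9 kcal/mol between them add up to the barrier of 9.6 kcal/mol in electronic energy above the separated molecules at B3LYP-D3(BJ)/def2-SVP in the gas phase.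

Where does the path lead? The step carries a reaction energy in free energy (harmonic, 1 atm) between the minima at the two ends of the path at ωB97M-V/def2-TZVP//B3LYP-D3(BJ)/def2-SVP in the gas phase that comes to -34.4 kcal/mol.

What remains is the height of the climb. The calculation arrives at a barrier in free energy (harmonic, 1 atm) above the complex of the two partners at ωB97M-V/def2-TZVP//B3LYP-D3(BJ)/def2-SVP in the gas phase that comes to 31.5 kcal/mol. The blind forecast of 24.0 kcal/mol for the barrier in free energy (harmonic, 1 atm) above the complex of the two partners at ωB97M-V/def2-TZVP//B3LYP-D3(BJ)/def2-SVP in the gas phase came out 7.5 kcal/mol too low.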